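Bonds to make and break, by label, in this step: `C[Si](C)(C)O[C@@H]1C[C@@H:2]2[N:7]=[N:6][C@H:1]1[CH:9]=[N:8]2>>C[Si](C)(C)O[C@@H]1C[CH:2]=[N:8][CH:9]=[CH:1]1.[N:6]#[N:7]`. As drawn, from left to right, this step is a retro-Diels-Alder loss of dinitrogen from the bicyclic adduct of an azine and an alkene. C1-N6 and N7-C2 break, and no bond forms between atoms that are apart on the left. The left side is one molecule, a bicycle with C1 and C2 as bridgeheads, each carrying one hydrogen. Three two-atom bridges join them. In one, N6 and N7 are doubly bonded to each other, with N6 on C1 and N7 on C2. In another, C9 and N8 are doubly bonded to each other, with C9 on C1 and N8 on C2; C9 carries one hydrogen. The third is a carbon bearing the trimethylsilyloxy group, attached to C1, and a methylene, attached to C2. The right side is two molecules: dinitrogen, made of N6 and N7, and a six-membered ring with N8 as its one nitrogen. Going round that ring: C1, C9, N8, C2, the methylene, the carbon bearing the trimethylsilyloxy group. N6-N7 rises to a triple bond. C1-C9 rises to a double bond, C2-N8 rises to a double bond, and N8-C9 drops to a single bond. A reaction energy is the difference between the separate, relaxed molecules of the two sides; electronic energies in the gas phase are used throughout; one set of geometries, optimised at B3LYP-D3(BJ)/def2-SVP, serves both levels. This step's reaction energy reads -35.6 kcal/mol at B3LYP/def2-SVP and -30.8 kcal/mol at B3LYP-D3(BJ)/def2-SVP: a shift of +4.8 kcal/mol. Over 538 counted steps of this class, the shift has a median of +5.4 kcal/mol, eight of ten from +4.8 kcal/mol to +5.9 kcal/mol; this step is among those counted and lies at the lower end of that span. For a further step of this class, add 5.4 kcal/mol to its reaction energy at B3LYP/def2-SVP to estimate the one at B3LYP-D3(BJ)/def2-SVP, with a margin of 0.6 kcal/mol, as far as that span reaches from the median; what the margin covers is the shift's spread among the counted steps, not the error of either level. On this step: -35.6 kcal/mol plus 5.4 kcal/mol gives -30.2 kcal/mol, where B3LYP-D3(BJ)/def2-SVP gives -30.8 kcal/mol, a gap of 0.6 kcal/mol, inside the margin.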